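Two bonds have to be broken in `N#C[C:7]1=[C:2](Br)[C@@H:4]2O[C@H:3]1[CH:8]=[CH:1]2>>N#C[c:7]1[c:2](Br)[cH:4]o[cH:3]1.[CH:1]#[CH:8]`: C4-C1 and C3-C8. As drawn, from left to right, this step is a retro-Diels-Alder loss of an alkyne from a 7-oxanorbornadiene to a furan. The reactant is a bridged bicyclic molecule with two carbon-carbon double bonds, C2-C7 and C8-C1. A single oxygen bridges C3 and C4, and each of these two carbons bears one hydrogen. C3 is joined to C7 and C8, and C4 is joined to C2 and C1. The double bond C2-C7 carries both substituents, with bromine on C2 and the cyano group on C7, while C1 and C8 each bear one hydrogen. No bond on the product side joins two atoms that are unconnected in the reactant. The two products are a furan and ethyne. The furan is a five-membered ring of one oxygen and four carbons. Drawn with alternating bonds, it has C4-C2 and C7-C3 as its double bonds and C2-C7 as the single bond between them, with bromine on C2, the cyano group on C7, and one hydrogen on each of C3 and C4. Ethyne consists of C1 and C8, joined by the triple bond C8-C1, with one hydrogen on each carbon. The energies are electronic, in the gas phase; the two levels differ in how the energy is computed, not in the structures: the geometries are those of B3LYP-D3(BJ)/def2-SVP; by reaction energy is meant the difference between the separate, relaxed molecules of the two sides. From B3LYP/def2-SVP to B3LYP-D3(BJ)/def2-SVP this step's reaction energy goes from 13.3 kcal/mol to 18.9 kcal/mol, a shift of +5.6 kcal/mol. Within the class, over 242 counted steps, shifts run from +5.5 kcal/mol to +10.2 kcal/mol in eight cases of ten, with a median of +7.0 kcal/mol; this step is among those counted and lies inside that span. For a further step of this class, add 7.0 kcal/mol to the value at B3LYP/def2-SVP, and the result estimates that step's reaction energy at B3LYP-D3(BJ)/def2-SVP, allowing 3.2 kcal/mol, that span's farthest reach from its median; the margin is on the shift between the two levels alone, not on how accurate either level is. Applied to this step, the rule turns 13.3 kcal/mol into 20.3 kcal/mol (plus 7.0 kcal/mol), where B3LYP-D3(BJ)/def2-SVP gives 18.9 kcal/mol; the difference, 1.4 kcal/mol, is inside the margin.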